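Before anything else, read off which groups sit on the reacting atoms in this step: `C[c:6]1[n:7][cH:2][cH:8][n:1][n:5]1.CO[C:4](C)=[CH2:11]>>CO[C@@:4]1(C)[C@:6]2(C)[N:7]=[CH:2][C@@H:8]([N:1]=[N:5]2)[CH2:11]1`. The step drawn here, read from left to right, is a Diels-Alder reaction of an azine with an alkene or allene. What are the two molecules on the left? The azine is a six-membered ring of three carbons and three nitrogens, with one methyl group as its substituent. That methyl group stands on C6, and C8, the ring atom across from C6, carries a hydrogen. The alkene has a methoxy group and a methyl group on C4, and C11 is its methylene end. What stands on the right? You have one molecule, a bicycle with C6 and C8 as its bridgeheads, joined by three bridges of two atoms each: C4 and C11, N7 and C2, N5 and N1. Which bonds are new? C6-C4 forms, and C8-C11 forms. And the bonds already there? C4-C11 drops to a single bond. In the old ring, C6-N5 drops to a single bond, C6-N7 drops to a single bond, N1-C8 drops to a single bond, and C2-C8 drops to a single bond. N5-N1 rises to a double bond, and N7-C2 rises to a double bond. The product is drawn with a defined configuration at C4, C6 and C8. Throughout this class two molecules become one; geometries, harmonic frequencies and energies are all computed at B3LYP-D3(BJ)/def2-SVP in the gas phase; the two reaction energies told here are taken between the separate, relaxed molecules of the two sides, as the product side's energy less the reactant side's. In electronic energy the reaction energy is -6.2 kcal/mol, with zero-point energy -2.4 kcal/mol: this step's correction comes to +3.8 kcal/mol. Every vibration keeps some energy even at absolute zero, its zero-point energy; two molecules end as one, so free motion has turned into further vibrations, and the product side holds more zero-point energy. Whatever the class, over 22,029 computed steps in which two molecules become one, the largest with 28 non-hydrogen atoms, the median of the corrections is +4.5 kcal/mol and four in five fall between +3.4 kcal/mol and +5.6 kcal/mol; so a step of no known class is estimated by its electronic reaction energy plus 4.5 kcal/mol, with 1.1 kcal/mol as the margin. That count is mostly of cycloadditions, though, and a whole class of any kind can lie outside its margin. Within the class, over 586 counted steps, the correction has its median at +4.1 kcal/mol; +3.6 kcal/mol to +4.6 kcal/mol holds four of five; this step's own correction lies inside that range. Knowing the class sharpens the estimate: add 4.1 kcal/mol to the electronic reaction energy of a further step to reach the one with zero-point energy, margin 0.5 kcal/mol (how far that range reaches from its median); both margins are on the correction between the two kinds of energy, neither on the level's own error. On this step, by the count of molecules alone, -6.2 kcal/mol plus 4.5 kcal/mol gives -1.7 kcal/mol, 0.7 kcal/mol from the computed -2.4 kcal/mol: inside the count's margin of 1.1 kcal/mol. The class's rule yields -6.2 kcal/mol plus 4.1 kcal/mol, that is -2.1 kcal/mol, and leaves 0.3 kcal/mol to the computed -2.4 kcal/mol: inside the class's margin of 0.5 kcal/mol; on this step the class's rule is the closer of the two.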